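`C[Si](C)(C)[CH:3]=[N+:8]=[N-:1].CS[CH:5]=[CH2:2]>>CS[C@@H:5]1[C@H:3]([Si](C)(C)C)[N:8]=[N:1][CH2:2]1`

Of the two nitrogen atoms of the diazo group, which one becomes more negative on the way to the transition state?

As drawn, one molecule has a trimethylsilyl group on the carbon of a diazo group; the other has a methylthio group on a vinyl group. The product is a ring of five atoms that keeps a nitrogen-nitrogen double bond. Two bonds form, C3-C5 and N1-C2, and none breaks.

In the naming used from here on, partner A is `C[Si](C)(C)[CH:3]=[N+:8]=[N-:1]`, which bears N1, C3 and N8, and partner B is `[CH2:2]=[CH:5]SC`, which bears C2 and C5.

For the diazo group and the vinyl group alike, where the path begins, the two partners lie side by side in one complex.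

The Wiberg bond orders (IAO basis, at B3LYP-D3(BJ)/def2-SVP) of the bonds that change, each at the reactant end of the path, at the transition state and at the product end: C3-C5 0.00, 0.39, 0.99; N1-C2 0.00, 0.38, 0.99; C3-N8 1.46, 1.30, 1.00; C5-C2 1.91, 1.53, 0.99; N8-N1 2.33, 2.23, 1.95.

Over the bonds that form or break (C3-C5 and N1-C2), and not over those that only change their order, the synchronicity at the transition state comes to 0.98; at 1 all of them would have gone through the same share of their change in bond order.

C3-C5 joins the carbon that bears the trimethylsilyl group to the carbon that bears the methylthio group. In the vibration that carries these atoms over the saddle point, C3-C5 makes up 55% of the stretching of the two forming bonds in the transition state's imaginary mode (451i cm-1): the largest share.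

The diazo group is drawn as a chain of three atoms, carbon, nitrogen, nitrogen, and in the product these same atoms are three members of the ring. The vinyl group supplies the other two ring members. For the reshaping of each molecule the calculation finds that to reach its shape at the transition state partner A needs 23.5 kcal/mol of electronic energy and partner B 12.2 kcal/mol at B3LYP-D3(BJ)/def2-SVP in the gas phase: the larger part of the distortion is partner A's. Beside this stands an electronic interaction energy of -21.9 kcal/mol between the two distorted partners at the transition state at B3LYP-D3(BJ)/def2-SVP in the gas phase.

Atom by atom, the IAO charge, at B3LYP-D3(BJ)/def2-SVP, in e at these three places: C3 -0.55, -0.40, -0.32; N8 0.24, 0.11, -0.11; N1 -0.17, -0.10, -0.11; C5 -0.24, -0.26, -0.20; C2 -0.32, -0.30, -0.18.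

N8 is the middle atom of the diazo group, drawn with a positive formal charge in partner A and with none in the product. On the charges, among the labelled atoms N8 has become more negative by 0.13 e on the way to the transition state, more than any other. N8 is no end of C3-C5; it sits next to that bond, attached directly to C3.

C3 is the diazo carbon, which carries one hydrogen and the silicon atom of the trimethylsilyl group. For this carbon, among the labelled atoms C3 has become more positive by 0.15 e on the way to the transition state, more than any other.

For the closing of the ring at C3-C5 and N1-C2 the computed result is a barrier in electronic energy above the separated molecules at ωB97M-V/def2-TZVP//B3LYP-D3(BJ)/def2-SVP in the gas phase that comes to 19.3 kcal/mol.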